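In `[CH2:9]=[S+:8][O-:4].C/[CH:5]=[CH:1]\c1cccnc1>>C[C@H:5]1[O:4][S:8][CH2:9][C@H:1]1c1cccnc1`, two bonds have to be made, C9-C1 and O4-C5. No drawn bond breaks outright: C9-S8 drops to a single bond and C1-C5 drops to a single bond.

As drawn, from left to right, this step is a 1,3-dipolar cycloaddition of a sulfine (a thiocarbonyl oxide) to an alkene.

What does the left side hold? The first molecule, `[CH2:9]=[S+:8][O-:4]`, is a chain of three heavy atoms, with C9 at one end, O4 at the other and S8 in the middle. C9 is a methylene end, S8 carries a positive formal charge and O4 a negative one.

What does the second molecule bring? `C/[CH:5]=[CH:1]\c1cccnc1` is the alkene, with C1 and C5 as its two double-bonded carbons. C5 bears a methyl group. C1 bears a pyridine ring, joined through the ring carbon meta to the ring nitrogen. The methyl group and the pyridine ring stand cis across C1-C5.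

Which end meets which carbon? The methylene end C9 joins C1, the carbon with the pyridine ring, and O4 joins C5, the carbon with the methyl group.

What stands on the right? `C[C@H:5]1[O:4][S:8][CH2:9][C@H:1]1c1cccnc1` is a single molecule, a saturated five-membered ring of O4, S8, C9, C1 and C5, with no formal charge on S8 or O4. C1 and C5 are stereocentres in this ring.

A single level serves throughout, B3LYP-D3(BJ)/def2-SVP in the gas phase, for geometries and harmonic frequencies too; throughout this class two molecules become one; both reaction energies are taken between the separate, relaxed molecules of the two sides, the reactant side's energy being taken off the product side's; 298.15 K, every species an ideal gas at 1 atm. A correction of +18.2 kcal/mol leads from this step's reaction energy of -46.8 kcal/mol in electronic energy to -28.6 kcal/mol in free energy. By itself the entropy term is +14.4 kcal/mol: of two molecules' translation and rotation only one molecule's is left in the product; the remaining +3.8 kcal/mol of the correction comes from zero-point energy and thermal enthalpy. Across all classes, over 22,021 computed steps in which two molecules become one (none larger than 28 non-hydrogen atoms), +18.1 kcal/mol is the median correction, and from +16.1 kcal/mol to +19.7 kcal/mol lie four in five; a step of an unknown class can go by this: add 18.1 kcal/mol to its electronic reaction energy, give or take 2.0 kcal/mol. That margin comes from the classes counted, most of them cycloadditions, and does not hold for every class: many steps that join two molecules add only about 15 kcal/mol. Set apart as this class, 512 counted steps show a median correction of +18.6 kcal/mol, with +17.7 kcal/mol to +19.7 kcal/mol for four in five; this step lies inside that range. On a further step of the class the estimate of the reaction energy in free energy is its electronic reaction energy plus 18.6 kcal/mol, give or take 1.1 kcal/mol, that range's farthest reach from its median; both margins are on the correction between the two kinds of energy, neither on the level's own error. On this step, by the count of molecules alone, -46.8 kcal/mol plus 18.1 kcal/mol gives -28.7 kcal/mol, 0.1 kcal/mol from the computed -28.6 kcal/mol: inside the count's margin of 2.0 kcal/mol. The class's rule yields -46.8 kcal/mol plus 18.6 kcal/mol, that is -28.2 kcal/mol, and leaves 0.4 kcal/mol to the computed -28.6 kcal/mol: inside the class's margin of 1.1 kcal/mol; on this step the rule by the count of molecules is the closer of the two. The def2-SVP basis is too small for the bonds of oxidised sulfur. With the geometries unchanged, a better level, ωB97M-V/def2-TZVP, gives this step an electronic reaction energy of -38.6 kcal/mol.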